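The silicon in `C[SiH:2](C)[CH2:6]/[CH:7]=[CH:9]/F>>C[SiH:2](C)[C@H:9](F)[CH:7]=[CH2:6]` carries two methyl groups and one hydrogen, and its fourth bond goes to C6, a methylene carbon. C6 is joined by a single bond to C7, and C7 is joined by a double bond to C9. C7 bears one hydrogen. C9, at the other end of the three-carbon chain, bears one hydrogen and one fluorine. As drawn, the fluorine and C6 stand trans across the double bond. Si2 and C9 share no bond in the reactant: C6 and C7 lie between them. The molecule has no ring and no stereocentre.

As drawn, from left to right, this step is a 1,3-silyl shift of an allylsilane.

Four bonds change in this step. Si2-C9 forms, and Si2-C6 breaks. C6-C7 rises to a double bond, and C7-C9 drops to a single bond. The silicon keeps its two methyl groups and its hydrogen, and the fluorine stays on C9. The three carbons of the chain stay joined in the same sequence, C6 to C7 to C9, with no carbon-carbon link cut.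

What is new in the product is on the two ends of that chain. C9 now bears silicon, fluorine, hydrogen and C7, four different groups, and the drawn structure gives this carbon a defined configuration. C6 is now a terminal methylene end, doubly bonded to C7.

The geometries come from B3LYP-D3(BJ)/def2-SVP; the barriers, electronic energies in the gas phase, count from the reactant at its lowest located minimum. From M06-2X/def2-TZVP to ωB97M-V/def2-TZVP this step's barrier goes from 53.2 kcal/mol to 54.3 kcal/mol: by +1.1 kcal/mol. Among the 138 steps of its class computed alike the median move is +1.5 kcal/mol; between +1.1 kcal/mol and +2.0 kcal/mol lie eight of ten: this step lies at the lower edge of that span. Add the class's median to a barrier at M06-2X/def2-TZVP: in eight of ten or more of these steps the sum lay within 0.5 kcal/mol of the barrier at ωB97M-V/def2-TZVP; on a next step of the class allow for as much. For this step too the sum came within the allowance: 54.7 kcal/mol, 0.4 kcal/mol from its barrier at ωB97M-V/def2-TZVP; taken as it is, the barrier at M06-2X/def2-TZVP misses that at ωB97M-V/def2-TZVP by 1.1 kcal/mol; this step is itself among the 138 steps counted.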